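`COC[C@H](C)[c:6]1[n:8][s:3][c:5](=O)[o:7]1`

A: The ring as drawn has five atoms: C6, N8, S3, C5 and O7. C6 carries a tertiary carbon, and that carbon bears a methyl group and a methoxymethyl arm, with a methylene and then the ether oxygen on the way out. C5 stands between S3 and O7 and carries the carbonyl oxygen. The two ring neighbours of C6 are N8 and O7.

B: And the other side of the arrow?

A: The step as drawn is `COC[C@H](C)[c:6]1[n:8][s:3][c:5](=O)[o:7]1>>COC[C@H](C)[C:6]#[N+:8][S-:3].O=[C:5]=[O:7]`. The step drawn here, read from left to right, is a loss of carbon dioxide from a 1,3,4-oxathiazol-2-one to a nitrile sulfide.

B: Which atoms stay with the side chain, and which leave?

A: C6, N8 and S3 stay in one chain, with a formal positive charge on N8 and a formal negative charge on S3. C5 and O7 leave with the carbonyl oxygen as carbon dioxide. The methyl group and the methoxymethyl arm are drawn the same on both sides.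

B: Then which bonds are at stake?

A: Two ring bonds break, C6-O7 and S3-C5. C6-N8 rises to a triple bond, and C5-O7 rises to a double bond.

B: What would one expect of those two breaking bonds from the structures alone?

A: The forecaster reasoned that C6-O7 should be short and strong through conjugation with the double bond from C6 to N8. It reasoned that S3-C5 should be long and weakly overlapping, and that sulfur would readily take on the negative charge of the nitrile sulfide. The forecaster concluded that S3-C5 would stretch ahead of C6-O7.

B: And the height of the barrier, the place of the transition state, the shape of the path?

A: The forecaster reasoned that the barrier would be paid for by the ring being lost and by two bonds breaking at once. It reasoned that one energetic fragment beside one very stable fragment would put the transition state in a central place on the path. The forecaster pictured one concerted but asynchronous stage with no hidden intermediate.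

B: Now to the calculation. On what footing do its numbers stand?

A: For the energies, the level is B3LYP-D3(BJ)/def2-SVP in the gas phase and the energies are given in electronic energy, unless something else is named; a barrier is counted from the minimum at the reactant end of the path. For the bonds, the bond orders are of Wiberg's kind, in the IAO basis.

B: Start near the reactant end of the path. Where do C6-O7 and S3-C5 stand there?

A: At 1% of the stretch of the path in which the bonds change the electronic energy at B3LYP-D3(BJ)/def2-SVP in the gas phase is 2.9 kcal/mol above the minimum at the reactant end of the path, with C6-O7 at 1.44 Å (bond order 0.97), S3-C5 at 1.85 Å (0.98).

B: The place to look next is the top of the climb. Where on the path does it lie?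

A: The transition state lies at 48% of the stretch of the path in which the bonds change.

B: What do the two breaking bonds look like at that spot?

A: At 48% of the stretch of the path in which the bonds change the electronic energy at B3LYP-D3(BJ)/def2-SVP in the gas phase is 31.8 kcal/mol above the minimum at the reactant end of the path, with C6-O7 at 2.06 Å (bond order 0.25), S3-C5 at 2.18 Å (0.54). The blind forecast that the transition state would be central does not hold: judged by how far the bond changes have come, the transition state is late.

B: How high is that top, then?

A: The climb comes out as a 31.8 kcal/mol barrier in electronic energy above the minimum at the reactant end of the path at B3LYP-D3(BJ)/def2-SVP in the gas phase. Beside it stands a 38.3 kcal/mol barrier in electronic energy above the minimum at the reactant end of the path at ωB97M-V/def2-TZVP//B3LYP-D3(BJ)/def2-SVP in the gas phase. On the height, the blind forecast of 33.0 kcal/mol for the barrier in electronic energy above the minimum at the reactant end of the path at B3LYP-D3(BJ)/def2-SVP in the gas phase lies 1.2 kcal/mol over the calculated value and counts as a hit.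

B: Do C6-O7 and S3-C5 change together, or one after the other?

A: The blind forecast that S3-C5 would change before C6-O7 along the path does not hold: along the path S3-C5 lags behind C6-O7.

B: Where does each bond stand at the midpoint of its own change?

A: C6-O7 reaches half of its change at 31% of the stretch of the path in which the bonds change, and S3-C5 reaches half of its change at 49% of that stretch. As to the shape of the path, the blind forecast that the path would run in one stage holds: along the path the bonds change in one stage.

B: Go past the top of the climb. What remains of the two bonds on the far side?

A: At 77% of the stretch of the path in which the bonds change the electronic energy at B3LYP-D3(BJ)/def2-SVP in the gas phase is 24.7 kcal/mol above the minimum at the reactant end of the path, with C6-O7 at 2.37 Å (bond order 0.05), S3-C5 at 2.45 Å (0.25). At 77% of that stretch the path is not yet at its end: the energy there lies 15.7 kcal/mol above the minimum at the product end of the path. The whole step has a reaction energy in electronic energy between the minima at the two ends of the path at B3LYP-D3(BJ)/def2-SVP in the gas phase that comes to 9.0 kcal/mol.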